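As drawn, `COC(=O)C[S@:6](=O)[O:9][CH2:1][C:5](Cl)=[CH2:3]>>COC(=O)C[S:6](=O)([CH2:3][C:5](Cl)=[CH2:1])=[O:9]` starts from a sulfur, S6, that carries a methylene bearing the methyl ester, one oxygen drawn double and a second oxygen, O9. On the far side of O9 sits C1, a methylene joined to C5. C5 bears the chlorine and is drawn double to C3, a methylene end. In the product, S6 is bonded to C3 and both of its oxygens are drawn double; the chlorine is still on C5, and the double bond now runs from C5 to C1.

Reading the two drawings side by side, the bond C3-S6 forms and the bond C1-O9 breaks. C5-C1 rises to a double bond, C3-C5 drops to a single bond, and O9-S6 rises to a double bond. As drawn, from left to right, this step is a [2,3] rearrangement of an allyl sulfinate to an allyl sulfone. At the saddle point the reacting atoms form a ring of five atoms: S6, O9, C1, C5 and C3.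

The saddle point and the minima on both sides were optimised at B3LYP-D3(BJ)/def2-SVP in the gas phase, and every other level here is a single point on those geometries. How high is the barrier to carrying the sulfur over to the methylene end? How far does that number differ from one level to the next? And where does the product stand against the reactant? For all that comes now, the level is B3LYP-D3(BJ)/def2-SVP in the gas phase, the energies are given in electronic energy and a barrier is counted from the reactant at its lowest located minimum, unless something else is named.

Two of the other levels change the basis set alone. With B3LYP-D3(BJ)/def2-SVP as the reference, B3LYP-D3(BJ)/6-31G(d)//B3LYP-D3(BJ)/def2-SVP gives a barrier, counted from the reactant at its lowest located minimum, that is 3.1 kcal/mol lower, in electronic energy in the gas phase. For the second basis set, with B3LYP-D3(BJ)/def2-SVP as the reference, B3LYP-D3(BJ)/def2-TZVP//B3LYP-D3(BJ)/def2-SVP gives a barrier, counted from the reactant at its lowest located minimum, that is 7.3 kcal/mol lower, in electronic energy in the gas phase. The remaining two levels use other functionals. Turning to the second functional, with B3LYP-D3(BJ)/def2-SVP as the reference, M06-2X/def2-TZVP//B3LYP-D3(BJ)/def2-SVP gives a barrier, counted from the reactant at its lowest located minimum, that is 2.3 kcal/mol higher, in electronic energy in the gas phase. And with a third functional, with B3LYP-D3(BJ)/def2-SVP as the reference, ωB97X-D/def2-SVP//B3LYP-D3(BJ)/def2-SVP gives a barrier, counted from the reactant at its lowest located minimum, that is 6.2 kcal/mol higher, in electronic energy in the gas phase.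

For the step as drawn, on the geometries optimised at B3LYP-D3(BJ)/def2-SVP, the saddle point's and those of the minima on both sides, the barrier in electronic energy above the reactant at its lowest located minimum in the gas phase comes to 36.4 kcal/mol at B3LYP-D3(BJ)/def2-SVP, 33.3 kcal/mol at B3LYP-D3(BJ)/6-31G(d), 29.1 kcal/mol at B3LYP-D3(BJ)/def2-TZVP, 38.7 kcal/mol at M06-2X/def2-TZVP and 42.6 kcal/mol at ωB97X-D/def2-SVP.

That leaves the energy of the sulfone against the sulfinate. The step carries a reaction energy of 5.6 kcal/mol in electronic energy between the reactant and the product, each at its lowest located minimum at B3LYP-D3(BJ)/def2-SVP in the gas phase. With the two other basis sets come a reaction energy of 1.7 kcal/mol in electronic energy between the reactant and the product, each at its lowest located minimum at B3LYP-D3(BJ)/6-31G(d)//B3LYP-D3(BJ)/def2-SVP in the gas phase and a reaction energy of -9.0 kcal/mol in electronic energy between the reactant and the product, each at its lowest located minimum at B3LYP-D3(BJ)/def2-TZVP//B3LYP-D3(BJ)/def2-SVP in the gas phase. The two remaining levels give a reaction energy of -6.3 kcal/mol in electronic energy between the reactant and the product, each at its lowest located minimum at M06-2X/def2-TZVP//B3LYP-D3(BJ)/def2-SVP in the gas phase and a reaction energy of 3.6 kcal/mol in electronic energy between the reactant and the product, each at its lowest located minimum at ωB97X-D/def2-SVP//B3LYP-D3(BJ)/def2-SVP in the gas phase.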